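`c1ccc(O[C:5](/[CH:4]=[CH:8]\[CH:3]=[CH2:2])=[CH2:6])cc1`

Phenoxy group on C5, hydrogens on the rest of the chain: `c1ccc(O[C:5](/[CH:4]=[CH:8]\[CH:3]=[CH2:2])=[CH2:6])cc1>>c1ccc(O[C:5]2=[CH:4][CH:8]=[CH:3][CH2:2][CH2:6]2)cc1`. As drawn, from left to right, this step is a 6 pi electrocyclic ring closure.

Reactant first. Six carbons stand in a row, read from one end as C6, C5, C4, C8, C3, C2. The drawn double bonds are C5-C6, C8-C4 and C2-C3, and the links between them, C4-C5 and C3-C8, are drawn single. C6 and C2 are the two methylene ends, each with two hydrogens. C4, C8 and C3 each carry one hydrogen. C5 is the one branch point: it has no hydrogen, and its third substituent is the oxygen of the phenoxy group, which holds an unsubstituted benzene ring. C6 is the methylene end next to that substituted carbon; C2, at the other end, has C3 as its neighbour. Across the double bond C8-C4, the drawing has C5 and C3 cis.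

Now the changes. C2-C6 is the new bond: it forms between the two methylene ends, and it is the one sigma bond made in the step. C5-C6, C8-C4 and C2-C3 each drop to a single bond. C4-C5 and C3-C8 each rise to a double bond.

The product `[CH:8]1=[CH:3][CH2:2][CH2:6][C:5](Oc2ccccc2)=[CH:4]1` has a new six-membered carbon ring, with C2 and C6 as neighbouring ring methylenes. C5 now bears the phenoxy group on a ring double bond, and the benzene ring and the carbon-oxygen bond stand as they were drawn in the reactant.

Barriers from the reactant at its lowest located minimum, in electronic energy, in the gas phase, on geometries optimised at B3LYP-D3(BJ)/def2-SVP. The barrier of this step: 26.9 kcal/mol at B3LYP-D3(BJ)/def2-SVP; 27.7 kcal/mol at B3LYP-D3(BJ)/def2-TZVP; the move, +0.8 kcal/mol. Over 171 steps of the class, computed alike, that change has a median of +0.6 kcal/mol; its middle eight tenths run from +0.1 kcal/mol to +1.0 kcal/mol: this step lies inside that span. The barrier at B3LYP-D3(BJ)/def2-SVP with the class's median added came within 0.5 kcal/mol of the barrier at B3LYP-D3(BJ)/def2-TZVP in eight of ten or more of these steps: allow for as much on a next step of the class. For this step the sum is 27.5 kcal/mol and the barrier at B3LYP-D3(BJ)/def2-TZVP 27.7 kcal/mol: 0.2 kcal/mol apart, within the allowance; without the median added the miss is 0.8 kcal/mol; this step is one of the 171 steps counted.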